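`O=C[C:3](=[CH2:5])[CH2:7][S:1][C:6]#[N:2]`

The structures differ at one position: the group on C3 is a formyl group in `[CH2:5]=[C:3](C=O)[CH2:7][S:1][C:6]#[N:2]` and an acetoxy group in `[CH2:5]=[C:3]([CH2:7][S:1][C:6]#[N:2])OC(C)=O`. In both molecules C3 carries a double bond to the methylene carbon C5 and a single bond to the methylene carbon C7, and C7 bears the sulfur S1 of the chain S1, C6, N2. The varied group therefore sits on the atom next to C5 and next to C7, the two carbons whose bonds to N2 and S1 change. The formyl member's step is drawn as `O=C[C:3](=[CH2:5])[CH2:7][S:1][C:6]#[N:2]>>O=C[C:3]([CH2:5][N:2]=[C:6]=[S:1])=[CH2:7]`, and the acetoxy member's step involves the same labelled atoms. N2-C5 forms and S1-C7 breaks, while C3-C5 drops to a single bond, N2-C6 drops from a triple to a double bond, and C7-C3 and S1-C6 rise to double bonds. The reacting atoms form a ring of six atoms at the transition state.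

The forecaster pictured a polar shift with negative charge on sulfur and nitrogen and cationic character in the three-carbon unit. The forecaster supposed that an acetoxy group on C3 should feed density into that unit through an oxygen lone pair and ease the cationic character, but was probably mistaken to expect that stabilisation, since C3 is the middle carbon, where an allyl cation's LUMO has a node. A formyl group on C3 should pull density out of that unit and resist that character. The forecaster also reasoned that formyl conjugation with the double bond would stabilise the reactant more than the transition state. The forecaster concluded that the acetoxy member would have the lower barrier, and that a definite gap would separate the two.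

Unless something else is named, an energy here is an electronic energy at ωB97M-V/def2-TZVP on geometries from B3LYP-D3(BJ)/def2-SVP in the gas phase, and a barrier is counted from the reactant at its lowest located minimum. On the direction of the effect, the blind forecast that the acetoxy member would have the lower barrier does not hold: the barrier in electronic energy above the reactant at its lowest located minimum at ωB97M-V/def2-TZVP//B3LYP-D3(BJ)/def2-SVP in the gas phase for the formyl member, 27.9 kcal/mol, is lower than that for the acetoxy member, 29.9 kcal/mol. The blind forecast of 2.0 kcal/mol for the gap by which the acetoxy member would lie below the other, both barriers taken in electronic energy above the reactant at its lowest located minimum at ωB97M-V/def2-TZVP//B3LYP-D3(BJ)/def2-SVP in the gas phase, came out 4.0 kcal/mol too large. Going from the formyl group to the acetoxy group on C3, the barrier in electronic energy above the reactant at its lowest located minimum at ωB97M-V/def2-TZVP//B3LYP-D3(BJ)/def2-SVP in the gas phase of the acetoxy member lies 2.0 kcal/mol above that of the formyl member. For comparison, the barrier in electronic energy above the reactant at its lowest located minimum at B3LYP-D3(BJ)/def2-SVP in the gas phase for the formyl member, 20.1 kcal/mol, is lower than that for the acetoxy member, 22.4 kcal/mol.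

The transition states can now be read bond by bond. The charges are IAO charges and the bond orders are of Wiberg's kind, in the IAO basis, at B3LYP-D3(BJ)/def2-SVP. For the forming bond, N2-C5 at the transition state of the formyl member, 2.05 Å, is shorter than that bond at the transition state of the acetoxy member, 2.14 Å. Turning to the breaking bond, S1-C7 at the transition state of the acetoxy member, 2.55 Å, is longer than that bond at the transition state of the formyl member, 2.51 Å. Within each member, at the transition state of the formyl member, S1-C7 is further along than N2-C5, and at the transition state of the acetoxy member, N2-C5 is less advanced than S1-C7. As for the position along the path, the transition state is central in both members. At the end of the step, the reaction energy in electronic energy between the reactant and the product, each at its lowest located minimum at ωB97M-V/def2-TZVP//B3LYP-D3(BJ)/def2-SVP in the gas phase for the acetoxy member, -4.0 kcal/mol, is lower than that for the formyl member, -1.9 kcal/mol.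

The charges on the reacting atoms remain to be set side by side. The charge on N2 at the transition state of the formyl member, -0.28 e, and that at the transition state of the acetoxy member, -0.29 e, are about the same, while the charge on S1 at the transition state of the formyl member, 0.05 e, is more positive than that at the transition state of the acetoxy member, 0.02 e. Among the carbons, the charge on C5 at the transition state of the acetoxy member, -0.17 e, is more negative than that at the transition state of the formyl member, -0.13 e. The charge on C7 at the transition state of the formyl member, -0.20 e, is more positive than that at the transition state of the acetoxy member, -0.24 e.

Does the charge on C7 at the transition state go along with the barrier in this pair?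

In this pair the lower barrier in electronic energy above the reactant at its lowest located minimum at ωB97M-V/def2-TZVP//B3LYP-D3(BJ)/def2-SVP in the gas phase goes with the less negative charge on C7 at the transition state.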